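`C=[C:9]([OH:1])/[C:6](N)=[C:7](/C)O`

How far, and which way, is the barrier of this step corrected, and what margin do I keep for a further step of its class?

Start with the ring of atoms in which the bonds change: at the saddle point it holds four atoms, C9, C6, C7 and O1, and the step is drawn as `C=[C:9]([OH:1])/[C:6](N)=[C:7](/C)O>>C=[C:9]=[C:6](N)[C:7](C)(O)[OH:1]`. A class here gathers steps in which the same bonds change; in this step a carbon-oxygen bond forms, a carbon-oxygen bond breaks, a carbon-carbon single bond becomes a double bond and a carbon-carbon double bond becomes a single bond; its fellow members are steps that start from one molecule, from two public data sets, recomputed here. For the class it counts which bonds change and which of them share an atom, nothing else in the molecule; no member has more than 10 non-hydrogen atoms.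

Look at the reactant as a neutral open chain of five carbons with two double bonds, a diene. One double bond joins the methylene end to C9, and the other joins C6 to C7, with the single bond C6-C9 between them. C9 bears the hydroxyl group of O1, C6 bears the amino group, and C7 bears the methyl group and a second hydroxyl group. Two of the changing bonds belong to O1: C9-O1 breaks and C7-O1 forms. The other two lie in the carbon chain: C6-C7 drops to a single bond, and C6-C9 rises to a double bond. The product is an allene, in which C9 stands between the methylene end and C6 with a double bond to each. C7 is now a saturated carbon bearing O1, the second hydroxyl group and the methyl group.

The two barriers told here count from the minimum at the reactant end of the path; in this class one molecule passes through the saddle point; all at B3LYP-D3(BJ)/def2-SVP in the gas phase, the geometries and harmonic frequencies too. At absolute zero the vibrations still hold energy, the zero-point energy; its change up to the saddle point corrects the electronic barrier. In electronic energy the barrier is 75.6 kcal/mol, with zero-point energy 72.9 kcal/mol: this step's correction comes to -2.7 kcal/mol. 284 steps counted for the class: a median correction of -2.5 kcal/mol, four in five between -3.2 kcal/mol and -1.6 kcal/mol; this step's correction lies inside that range. A margin of 0.9 kcal/mol around the electronic barrier less 2.5 kcal/mol took in at least four in five of these steps: keep it for a further step. Checked on this step itself: 73.1 kcal/mol from the rule, 72.9 kcal/mol from the calculation, a distance of 0.2 kcal/mol, inside the margin.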